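`O=[N+]([O-])[C@H:3]([CH2:8][CH:9]=[CH2:1])[CH:6]=[CH2:5]>>O=[N+]([O-])/[CH:3]=[CH:6]\[CH2:5][CH2:1][CH:9]=[CH2:8]`

`c1coc([C@H:3]([CH2:8][CH:9]=[CH2:1])[CH:6]=[CH2:5])c1>>c1coc(/[CH:3]=[CH:6]\[CH2:5][CH2:1][CH:9]=[CH2:8])c1`

One class holds both reactions shown: taken from left to right as drawn, either one is a Cope rearrangement.

Both reactions work on the same six carbons, C1, C9, C8, C3, C6 and C5, and each carbon keeps its label from one side to the other. On the left-hand side of the nitro member and of the 2-furyl member stands a single molecule with an open-chain diene skeleton. Its centre is C3, which carries one hydrogen and two carbon arms: an allyl arm of C8, C9 and C1, with a double bond between C9 and C1, and a vinyl arm of C6 and C5, with a double bond between C6 and C5. The right-hand side is again a single molecule, with the carbons of the open chain in the order C3, C6, C5, C1, C9, C8 and a double bond at each end. C1-C5 forms as a new bond. C8-C3 breaks. C3-C6 rises to a double bond, and so does C9-C8. C1-C9 drops to a single bond, and so does C6-C5. The one group that is changed is the nitro group of the nitro member, which is the 2-furyl group in the 2-furyl member. On each side it sits directly on C3, an atom whose bonds change.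

Neither the kind of energy nor the level changes: each number is an electronic reaction energy at B3LYP-D3(BJ)/def2-SVP; in the solvent model no structure is relaxed again: reactants and products stand as optimised in the gas phase; both reaction energies are defined alike: the difference between the reactant and the product, each at its lowest located minimum, with the left-hand side subtracted; a difference of 1.0 kcal/mol or less is too close to call; above that, the lower reaction energy is the more negative or less positive one.

In the gas phase the nitro member shows a reaction energy of 0.7 kcal/mol, the 2-furyl member one of -6.5 kcal/mol; the 2-furyl member's reaction energy is the lower of the two, by 7.2 kcal/mol.

In a conductor-like polarizable continuum model of toluene, 0.8 kcal/mol is computed as the reaction energy of the nitro member, -6.2 kcal/mol as that of the 2-furyl member: a difference of 7.0 kcal/mol, and the 2-furyl member lies lower.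

On paper, the 2-furyl member's reaction forwards and the nitro member's backwards add up to an exchange, whose energy is the 2-furyl member's reaction energy less the nitro member's.

Putting the conductor-like model of toluene in place of the gas phase shifts the nitro member's reaction energy by +0.1 kcal/mol and the 2-furyl member's by +0.3 kcal/mol; with its sign, the difference is -7.2 kcal/mol before and -7.0 kcal/mol after the change, 0.2 kcal/mol apart.

In this class, where 218 pairs of 172 reactions are counted, the median sizes are 0.1 kcal/mol for the shift of a reaction energy and 0.2 kcal/mol for the change of a difference; in eight pairs out of ten the change stays at 0.4 kcal/mol or less; 157 pairs can be ranked in the gas phase, and in the conductor-like model of toluene the ranking is unchanged in 153, reversed in none and lost, as too close, in 4; that count includes this pair.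

In the case of one more pair from this class, take the difference as it stands in the gas phase and use that value in the conductor-like model of toluene: eight pairs out of ten stay within 0.4 kcal/mol; of the 157 ranked pairs the ranking survives in 153; in this class one reaction energy alone shifts no more than a difference changes: 0.1 kcal/mol against 0.2 kcal/mol in the median; whether the continuum model is right in itself, these counts do not say.

In this pair the difference changes by 0.2 kcal/mol, within the rule's 0.4 kcal/mol; and the 2-furyl member keeps the lower reaction energy from the gas phase to the conductor-like model of toluene.

How often such an estimate holds was counted on some computed cases of the class; for further cases it may hold less often.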